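A: The forecaster could see the structures, the bonds that change, the level, the medium and the question asked. It could see no number of the calculation. The step it faced is this: `FC(F)(F)c1ccc([C@@H:3]([CH:4]=[CH2:7])[O:1][C:6](C(Cl)(Cl)Cl)=[NH:9])cc1>>FC(F)(F)c1ccc(/[CH:3]=[CH:4]\[CH2:7][NH:9][C:6](C(Cl)(Cl)Cl)=[O:1])cc1`

B: What class of step is that?

A: The step drawn here, read from left to right, is a [3,3]-sigmatropic rearrangement of an allylic imidate to an amide (the Overman type).

B: Read the drawing for me.

A: C3 bears the aryl ring with its trifluoromethyl group, and C6 bears the trichloromethyl group. N9-C7 forms and O1-C3 breaks. C4-C7 drops to a single bond, while C3-C4 rises to a double bond. C6-O1 rises to a double bond, and N9-C6 drops to a single bond. The reacting atoms form a ring of six atoms, with a chair at the saddle point.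

B: Where did the forecaster begin?

A: The forecaster reasoned that the aryl group on C3 would stabilise positive and radical-like character as O1-C3 stretched. It expected that bond to break ahead of N9-C7 forming.

B: Did the trifluoromethyl group enter its reasoning?

A: The forecaster thought that group would weaken the stabilisation slightly and nudge the barrier up.

B: And the trichloromethyl group on C6?

A: The forecaster argued that it would make the nitrogen less basic and the carbonyl easier to form. It expected a strongly downhill conversion, and it reasoned that this would pull the forming bond toward the reactant side.

B: Where did that lead?

A: The forecaster pictured a concerted transition state with N9-C7 noticeably longer than O1-C3, and it expected a central position overall. It concluded with one figure for the barrier.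

B: Now the calculation. Begin with the bond that breaks.

A: The calculation has O1-C3 measuring 1.45 Å at the reactant end of the path and O1-C3 measuring 2.01 Å at the transition state. The forecast of 2.05 Å for O1-C3 was 0.04 Å too long, which counts as a hit.

B: And the bond that forms?

A: The computed path has N9-C7 measuring 1.45 Å at the product end of the path and N9-C7 measuring 2.32 Å at the transition state. The forecast of 2.30 Å for N9-C7 was 0.02 Å too short, which counts as a hit.

B: What about the energies?

A: Unless something else is named, an energy here is a free energy (low modes after Grimme, 1 atm) at B3LYP-D3(BJ)/def2-TZVP on geometries from B3LYP-D3(BJ)/def2-SVP in the gas phase, and a barrier is counted from the minimum at the reactant end of the path. The step carries a reaction energy in free energy (low modes after Grimme, 1 atm) between the minima at the two ends of the path at B3LYP-D3(BJ)/def2-TZVP//B3LYP-D3(BJ)/def2-SVP in the gas phase that comes to -19.5 kcal/mol.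

B: How high is the climb?

A: The barrier in free energy (low modes after Grimme, 1 atm) above the minimum at the reactant end of the path in the gas phase, always with the saddle point and the minima on both sides as optimised at B3LYP-D3(BJ)/def2-SVP, comes to 27.4 kcal/mol at B3LYP-D3(BJ)/def2-SVP, 34.9 kcal/mol at M06-2X/6-311+G(d,p), 35.9 kcal/mol at M06-2X/6-31G(d), 35.7 kcal/mol at ωB97X-D/def2-SVP and 27.2 kcal/mol at B3LYP-D3(BJ)/def2-TZVP. The blind forecast of 27.0 kcal/mol for the barrier in free energy (low modes after Grimme, 1 atm) above the minimum at the reactant end of the path at B3LYP-D3(BJ)/def2-TZVP//B3LYP-D3(BJ)/def2-SVP in the gas phase was 0.2 kcal/mol too low, which counts as a hit.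

B: What of the bonding at the saddle point?

A: The charges are IAO charges and the bond orders are of Wiberg's kind, in the IAO basis, at B3LYP-D3(BJ)/def2-SVP. The optimised structure has a bond order of 0.35 for O1-C3 at the transition state and a bond order of 0.23 for N9-C7. Around the ring it has a bond order of 1.37 for C6-O1 and a bond order of 1.32 for C3-C4, along with a bond order of 1.60 for N9-C6 and a bond order of 1.60 for C4-C7.

B: How far has each of the two drawn bonds come?

A: O1-C3 has made 60% of its change in bond order, and N9-C7 has made 23% of its change in bond order. The two forming and breaking bonds have made 42% of their change in bond order on average, with a synchronicity of 0.55 at the transition state. The blind forecast that the transition state would be central holds: the saddle point is central.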